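The bonds to be made in `CC(C)[C:9]#[N+:2][O-:3].Cl[CH:4]=[CH2:1]>>CC(C)[C:9]1=[N:2][O:3][CH2:1][C@@H:4]1Cl` are C9-C4 and O3-C1, and this route is the substituted carbon at carbon path. The bonds to be made in `CC(C)[C:9]#[N+:2][O-:3].Cl[CH:4]=[CH2:1]>>CC(C)[C:9]1=[N:2][O:3][C@@H:4](Cl)[CH2:1]1` are C9-C1 and O3-C4, and this route is the substituted carbon at oxygen path. Both routes start from the same two molecules, `CC(C)C#[N+][O-]` and `C=CCl`. In `CC(C)[C:9]#[N+:2][O-:3]`, the chain C9, N2, O3 has the isopropyl group on C9, a formal positive charge on N2 and a formal negative charge on O3. In `Cl[CH:4]=[CH2:1]`, C4 carries the chlorine and C1 is the methylene end, joined to C4 by a double bond. Both paths close a five-membered ring of C9, N2, O3, C1 and C4: `CC(C)[C:9]1=[N:2][O:3][CH2:1][C@@H:4]1Cl` has the chlorine-bearing C4 bonded to C9, and `CC(C)[C:9]1=[N:2][O:3][C@@H:4](Cl)[CH2:1]1` has it bonded to O3. No bond is drawn as breaking. C4-C1 drops to a single bond, and C9-N2, drawn triple on the left of each reaction, is drawn double on the right.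

Three things are open. How far have the new bonds come at each transition state? How high is each barrier, and do the two barriers differ? Where, at the two saddle points, does charge differ between the paths?

At each transition state the reacting atoms form a ring of five atoms. The charges are IAO charges and the bond orders are of Wiberg's kind, in the IAO basis, at B3LYP-D3(BJ)/def2-SVP. Take the substituted carbon at carbon path, with C9-C4 and O3-C1 as its new bonds. How far have these two bonds come at its saddle point? C9-C4 stands at 32% of its change in bond order at the transition state of the substituted carbon at carbon path, and O3-C1 stands at 27% of its change in bond order. Now the substituted carbon at oxygen path, with C9-C1 and O3-C4 as its new bonds. C9-C1 stands at 33% of its change in bond order at the transition state of the substituted carbon at oxygen path, and O3-C4 stands at 20% of its change in bond order. For the position of the saddle points along the paths, the transition state is early in both paths.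

The heights come next. Here the level is ωB97M-V/def2-TZVP//B3LYP-D3(BJ)/def2-SVP in the gas phase, energies are told in electronic energy and a barrier is measured from the separated molecules, save where something else is named. With that convention, each path has its barrier: the barrier in electronic energy above the separated molecules at ωB97M-V/def2-TZVP//B3LYP-D3(BJ)/def2-SVP in the gas phase on the substituted carbon at oxygen path, 13.9 kcal/mol, and that on the substituted carbon at carbon path, 14.4 kcal/mol, are about the same. Put as a gap, the barrier in electronic energy above the separated molecules at ωB97M-V/def2-TZVP//B3LYP-D3(BJ)/def2-SVP in the gas phase of the substituted carbon at carbon path and that of the substituted carbon at oxygen path lie 0.5 kcal/mol apart, which counts as about the same. On the verdict, the substituted carbon at oxygen path and the substituted carbon at carbon path lie too close to name a winner.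

At the two saddle points, the two paths are about the same in the charge on C9 and the charge on O3, all at the transition state. The atoms to look at now are C4 and C1, the two carbons that swap partners between the paths. The calculation places -0.17 e on C4 at the transition state of the substituted carbon at carbon path, next to -0.25 e on C1. The other saddle point has -0.12 e on C4 at the transition state of the substituted carbon at oxygen path, next to -0.32 e on C1.

For the two ring products, the reaction energy in electronic energy between the separate, relaxed molecules of the two sides at ωB97M-V/def2-TZVP//B3LYP-D3(BJ)/def2-SVP in the gas phase on the substituted carbon at carbon path, -48.1 kcal/mol, is higher than that on the substituted carbon at oxygen path, -52.6 kcal/mol. One pair of barriers remains: the barrier in electronic energy above the separated molecules at B3LYP-D3(BJ)/def2-SVP in the gas phase on the substituted carbon at oxygen path, 9.2 kcal/mol, and that on the substituted carbon at carbon path, 9.6 kcal/mol, are about the same.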